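In `[CH2:5]=[N+:9]=[N-:7].COC[C:2](C(=O)OC)=[CH2:4]>>COC[C@:2]1(C(=O)OC)[CH2:5][N:9]=[N:7][CH2:4]1`, the alkene carbon C2 bears a methyl ester group and a methoxymethyl group, its partner C4 is a methylene end with two hydrogens, and C5 of the diazo compound carries two hydrogens as well. As drawn, from left to right, this step is a 1,3-dipolar cycloaddition of a diazo compound to an alkene. The diazo compound `[CH2:5]=[N+:9]=[N-:7]` is diazomethane, a chain of three heavy atoms, C5, N9 and N7, joined by two double bonds as drawn. N9 in the middle carries a formal positive charge and the terminal N7 a formal negative charge, and the molecule as a whole is neutral. The alkene `[CH2:4]=[C:2](COC)C(=O)OC` has its double bond between C2 and C4, and both of its substituents stand on C2. The ester group is attached to C2 through its carbonyl carbon and the methoxymethyl group through its methylene carbon, which holds the ether oxygen. No bond inside either group changes, and the hydrogens on C4 and C5 stay in place. Two bonds form in this step. The new bond C5-C2 forms between the diazo carbon and the substituted alkene carbon, and the new bond N7-C4 forms between the terminal nitrogen and the methylene end. In the same step, C5-N9 drops to a single bond and C2-C4 drops to a single bond. N9-N7 is drawn as a double bond on both sides of the arrow. The product `COC[C:2]1(C(=O)OC)[CH2:5][N:9]=[N:7][CH2:4]1` holds a new five-membered ring, in which N9 and N7 stand side by side between the methylene carbons C5 and C4, and neither nitrogen carries a formal charge. C2 now has four carbon neighbours: C4, C5, the ester carbon and the methoxymethyl carbon. Both barriers count from the separated molecules, at B3LYP-D3(BJ)/def2-SVP, with geometries and harmonic frequencies of that level, as ideal gases at 298.15 K and 1 atm each; in this class two molecules meet at the saddle point. Added here are the changes in zero-point energy and thermal enthalpy and the entropy term, which is minus the temperature times the change in entropy. 10.4 kcal/mol in electronic energy, 24.8 kcal/mol in free energy: a correction of +14.4 kcal/mol. Two molecules become one unit at the saddle point, so free motion turns into vibration: the entropy term alone comes to +13.2 kcal/mol. Four in five of 641 counted reactions of the class show a correction from +13.4 kcal/mol to +15.5 kcal/mol, median +14.4 kcal/mol; here it lies inside that range. For a further reaction of the class: its electronic barrier plus 14.4 kcal/mol, margin 1.1 kcal/mol: enough in at least four of five counted reactions. For this reaction the sum is 24.8 kcal/mol, the computed barrier 24.8 kcal/mol: a gap of 0.0 kcal/mol, inside the margin.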